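`N#Cc1cc[c:6]([C:4](=O)[N:1]=[N+:9]=[N-:8])cc1`

C6-N1 has to form, C6-C4 has to break and N1-N9 has to break, in the step `N#Cc1cc[c:6]([C:4](=O)[N:1]=[N+:9]=[N-:8])cc1>>N#Cc1cc[c:6]([N:1]=[C:4]=O)cc1.[N:9]#[N:8]`. The step drawn here, read from left to right, is a Curtius rearrangement.

The left side is a single molecule, para-cyanobenzoyl azide: a benzene ring with a cyano group on one carbon and, para to it on the ring carbon C6, the carbonyl carbon C4. C4 carries a doubly bonded oxygen and the azide chain. In that chain N1 is bonded to C4, N9 stands in the middle with a formal positive charge, and N8 is the end atom with a formal negative charge. The right side holds two molecules, para-cyanophenyl isocyanate and dinitrogen. The new bond is C6-N1, which joins the ring directly to nitrogen. C6-C4 is lost, as C6 passes from C4 to N1. N1-N9 breaks, and N9 and N8 leave as dinitrogen, in which N9-N8 is drawn as a triple bond; the azide has it drawn double. C4-N1 rises to a double bond. In the isocyanate, C4 is doubly bonded to both N1 and its oxygen. Neither product carries a formal charge.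

Reaction energies are differences between the separate, relaxed molecules of the two sides; the comparison is of electronic energies in the gas phase; the geometries come from B3LYP-D3(BJ)/def2-SVP and stay the same at both levels. For this step the calculation gives a reaction energy of -48.2 kcal/mol at B3LYP/def2-SVP and of -45.1 kcal/mol at B3LYP-D3(BJ)/def2-SVP; that is a shift of +3.1 kcal/mol. For this class (224 counted steps), shifts run from +2.4 kcal/mol to +3.8 kcal/mol in eight cases of ten, with a median of +3.2 kcal/mol; among those counted, this step lies inside that span. As to a further step of the class, add 3.2 kcal/mol to the value at B3LYP/def2-SVP, and the result estimates its reaction energy at B3LYP-D3(BJ)/def2-SVP, usually to within 0.8 kcal/mol, as far as that span reaches from the median; it is the shift's spread that the margin measures: how near either level comes to the true value is another matter. Applied to this step, the rule turns -48.2 kcal/mol into -45.0 kcal/mol (plus 3.2 kcal/mol); the calculation at B3LYP-D3(BJ)/def2-SVP has -45.1 kcal/mol, 0.1 kcal/mol away, inside the margin.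

How often such an estimate holds was counted on some computed cases of the class; for further cases it may hold less often.

B3LYP-D3(BJ)/def2-SVP puts this step's reaction energy too high: on the same geometries ωB97M-V/def2-TZVP gives -54.0 kcal/mol.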